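`Cc1c[cH:8][cH:7][nH]1`

Question: how high is the barrier for moving H8 from C8 to C7 in `Cc1ccc[nH]1`, and what does the transition state look like?

The forecaster could see the two drawn structures, the list of bonds that change, and the method and medium that were asked for. It could see no energy, no length and no bond order from the calculation. The whole step reads `Cc1c[cH:8][cH:7][nH]1>>C[C+]1C=[C-:8][CH2:7]N1`. In the reactant, H8 sits on C8, a ring carbon whose neighbour C7 is bonded to the ring nitrogen. In the product `C[C+]1C=[C-:8][CH2:7]N1`, C7 carries two hydrogens and C8 carries none. The C7-H8 bond forms and the C8-H8 bond breaks. The three reacting atoms make up a three-membered ring at the transition state. The methyl group stands on the other carbon next to nitrogen.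

The forecaster reasoned that a hydrogen moving between neighbouring carbons in a neutral closed-shell molecule would have to pass through a three-centre bridge with poor orbital overlap. It expected such a passage to be costly, and it expected the loss of the ring's delocalised electrons along the way to add to the cost. The forecaster thought that the methyl group would change the picture hardly at all. The forecaster judged that the product would lie above the reactant, so it expected the transition state to be shifted toward the product side. The hydrogen should then be beyond the midpoint of its transfer. The forecaster concluded that the forming bond would be the shorter of the two, and that both would be stretched beyond an ordinary bond from carbon to hydrogen.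

Now the geometry of the saddle point. The calculation gives C7-H8 at 1.24 Å and C8-H8 at 1.42 Å at the transition state. For reference, it gives C8-H8 measuring 1.09 Å at the reactant end of the path and C7-H8 measuring 1.11 Å at the product end of the path. The saddle point has a single imaginary frequency of 1017i cm-1. To follow the bonding, by bond order is meant the Wiberg bond order in the IAO basis, by charge the IAO charge, at B3LYP-D3(BJ)/def2-SVP. The calculation finds a bond order of 0.56 for C7-H8 at the transition state and a bond order of 0.34 for C8-H8. As a gauge of progress, on average the two forming and breaking bonds stand at 63% of their change in bond order.

The energies need a convention: barriers are counted from the minimum at the reactant end of the path; unless something else is named they are given in electronic energy, in the gas phase, at ωB97M-V/def2-TZVP//B3LYP-D3(BJ)/def2-SVP. The calculation gives a barrier of 71.7 kcal/mol in electronic energy above the minimum at the reactant end of the path at ωB97M-V/def2-TZVP//B3LYP-D3(BJ)/def2-SVP in the gas phase. Across the whole step it gives a reaction energy of 60.9 kcal/mol in electronic energy between the minima at the two ends of the path at ωB97M-V/def2-TZVP//B3LYP-D3(BJ)/def2-SVP in the gas phase.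

The verdicts go item by item. On the energy: the blind forecast of 72.0 kcal/mol for the barrier in electronic energy above the minimum at the reactant end of the path at ωB97M-V/def2-TZVP//B3LYP-D3(BJ)/def2-SVP in the gas phase came out 0.3 kcal/mol too high, which counts as a hit. On the forming bond: the blind forecast of 1.33 Å for C7-H8 at the transition state came out 0.09 Å too long, which counts as a hit. On the breaking bond: the forecast of 1.42 Å for C8-H8 came out exactly right, which counts as a hit. On the position along the path: the blind forecast that the transition state would be late holds: this is a late transition state.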